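Two bonds have to form in the reaction `O=Cc1ccc([C:2]#[N+:7][S-:1])cc1.C[CH:5]=[CH2:4]>>C[C@H:5]1[S:1][N:7]=[C:2](c2ccc(C=O)cc2)[CH2:4]1`: C2-C4 and S1-C5. No bond has to break outright, and no atom leaves. Two drawn bonds change their multiplicity: C2-N7 drops from a triple to a double bond, and C4-C5 drops to a single bond.

In `O=Cc1ccc([C:2]#[N+:7][S-:1])cc1` a benzene ring carries two groups in para position, an aldehyde group and the carbon C2. C2 is joined by a triple bond to N7, which bears a formal positive charge, and N7 is joined to S1, which bears a formal negative charge. In `[CH2:4]=[CH:5]C` the double bond joins C4, a methylene end, to C5, which carries the methyl group. The drawing links the methylene end C4 to the carbon C2, and the methyl-bearing C5 to the sulfur S1. The drawn product `C[C@@H:5]1[CH2:4][C:2](c2ccc(C=O)cc2)=[N:7][S:1]1` has a five-membered ring of one sulfur, one nitrogen and three carbons, and it carries no formal charges. Inside that ring S1 is bonded to N7 and C5, and C4 links C2 to C5. C2 keeps the aryl group, whose aldehyde group is drawn unchanged on both sides, and C5 keeps the methyl group.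

The step drawn here, read from left to right, is a 1,3-dipolar cycloaddition of a nitrile sulfide to an alkene.

Two conventions are needed to follow the atoms along the path. The level is B3LYP-D3(BJ)/def2-SVP in the gas phase and the energies are given in electronic energy, unless something else is named; a barrier is counted from the complex of the two partners. The charges are IAO charges and the bond orders are of Wiberg's kind, in the IAO basis.

The distances to look at are those between C2 and C4 and between S1 and C5. 24% into the stretch of the path in which the bonds change, the electronic energy at B3LYP-D3(BJ)/def2-SVP in the gas phase stands at 10.1 kcal/mol above the complex of the two partners; C2-C4 is 2.39 Å long (bond order 0.17), S1-C5 is 2.91 Å long (0.14).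

Where does the transition state lie? The transition state comes at 34% of the stretch of the path in which the bonds change.

How high does the path stand at that point? The climb comes out as a barrier of 10.9 kcal/mol in electronic energy above the complex of the two partners at B3LYP-D3(BJ)/def2-SVP in the gas phase, and as a barrier of 14.0 kcal/mol in electronic energy above the complex of the two partners at ωB97M-V/def2-TZVP//B3LYP-D3(BJ)/def2-SVP in the gas phase.

How far have the bond changes come at the transition state? Judged by how far the bond changes have come at the transition state, 26% on average (under 40% early, over 60% late), the transition state is early; the per cent of the stretch says where it lies on the way, which is another measure. The path runs in one stage.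

C2 and C4 are the atoms to look at next, with S1 and C5 beside them, all four of them members of the ring that the drawn product holds. 98% into the stretch of the path in which the bonds change, the electronic energy at B3LYP-D3(BJ)/def2-SVP in the gas phase stands at 30.2 kcal/mol below the complex of the two partners; C2-C4 is 1.55 Å long (bond order 0.97), S1-C5 is 2.14 Å long (0.85). At 98% of that stretch the path is not yet at its end: the energy there lies 9.5 kcal/mol above the minimum at the product end of the path. The step comes with a reaction energy of -39.7 kcal/mol in electronic energy between the minima at the two ends of the path at B3LYP-D3(BJ)/def2-SVP in the gas phase. With the geometries unchanged, a better level, ωB97M-V/def2-TZVP, gives this step a reaction energy of -49.1 kcal/mol.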